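Look first at what the forecaster could see: two structures, the bonds that change, the level and the medium. It could see no number from the calculation. You get the same starting view, so take the reaction as drawn: `CCC[CH2:3][OH:1].FC(F)[C:6](C1CC1)=[O:7]>>CCC[CH:3]=[O:1].FC(F)[C@H:6](C1CC1)[OH:7]`.

As drawn, from left to right, this step is an uncatalysed transfer of two hydrogens from an alcohol to a carbonyl group.

Partner A is `CCC[CH2:3][OH:1]`, which bears O1, C3, H3 and H1, and partner B is `[O:7]=[C:6](C(F)F)C1CC1`, which bears C6 and O7. In partner A, C3 carries O1 and H3, and O1 carries H1. In partner B, C6 is double-bonded to O7 and carries a difluoromethyl group and a cyclopropyl ring. H3-C3 and O1-H1 break, while H3-C6 and H1-O7 form. C3-O1 rises to a double bond, and C6-O7 drops to a single bond. So H3 travels from carbon to carbon, and H1 travels from oxygen to oxygen.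

What would you guess for the height of this climb? The forecaster reasoned that a gas-phase transfer with no metal to polarize the carbonyl should be costly. It reasoned that two bonds would break and two would form at once. The forecaster expected charge separation as the hydride passed between the two carbons. The forecaster reasoned that the difluoromethyl group on C6 should make that carbon a better hydride acceptor. The cyclopropyl group was expected to counteract this slightly. The forecaster expected a barrier above that of a catalysed hydride transfer and below that of a plain aliphatic pair.

And the shape of the transition state? The forecaster expected the reaction to be close to thermoneutral, so the transition state should be central. The forecaster pictured H3 between C3 and C6 at that point with H3-C3 stretched. The O1-H1 bond was expected to stretch as well.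

Now turn to the calculation. The level is M06-2X/def2-TZVP//B3LYP-D3(BJ)/def2-SVP in the gas phase, the energies are given in electronic energy and a barrier is counted from the separated molecules, unless something else is named. Begin with the two sides of the step, where the calculation gives a reaction energy of -0.7 kcal/mol at M06-2X/def2-TZVP//B3LYP-D3(BJ)/def2-SVP in the gas phase, in electronic energy, between the separate, relaxed molecules of the two sides. How high is the climb between them? A first answer is a 17.9 kcal/mol barrier at B3LYP-D3(BJ)/def2-SVP in the gas phase, in electronic energy, above the separated molecules. What does each partner contribute to it? Split by partner, the 46.0 kcal/mol of electronic energy to distort partner A, the 16.4 kcal/mol of electronic energy to distort partner B and the electronic interaction energy of -44.5 kcal/mol between them add up to the barrier of 17.9 kcal/mol in electronic energy above the separated molecules at B3LYP-D3(BJ)/def2-SVP in the gas phase. The electronic distortion energy of partner B at B3LYP-D3(BJ)/def2-SVP in the gas phase, 16.4 kcal/mol, is smaller than that of partner A, 46.0 kcal/mol. A second answer to the question of height is a 25.7 kcal/mol barrier at M06-2X/def2-TZVP//B3LYP-D3(BJ)/def2-SVP in the gas phase, in electronic energy, above the separated molecules. The blind forecast of 37.0 kcal/mol for the barrier in electronic energy above the separated molecules at M06-2X/def2-TZVP//B3LYP-D3(BJ)/def2-SVP in the gas phase was 11.3 kcal/mol too high.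

What does the path look like? The path runs in one stage. Follow the bonds that partner A gives up. The carbon side opens with H3-C3 at 1.11 Å at the reactant end of the path and reaches H3-C3 at 1.35 Å at the transition state. The forecast of 1.38 Å for H3-C3 was 0.03 Å too long, which counts as a hit. The oxygen side opens with O1-H1 at 0.97 Å at the reactant end of the path and reaches O1-H1 at 1.17 Å at the transition state. The forecast of 1.18 Å for O1-H1 was 0.01 Å too long, which counts as a hit. Now look at the bonds being made on partner B. The transition state has H3-C6 at 1.33 Å and H1-O7 at 1.21 Å. The product end of the path has H3-C6 at 1.11 Å at the product end of the path and H1-O7 at 0.98 Å.

Lengths are one measure, and bonding is another. One convention comes next: by bond order is meant the Wiberg bond order in the IAO basis, by charge the IAO charge, at B3LYP-D3(BJ)/def2-SVP. For the two bonds on partner A, the bond order of H3-C3 at the transition state, 0.45, and that of O1-H1, 0.46, are about the same. For the two bonds reaching partner B, the bond order of H3-C6 at the transition state, 0.47, is larger than that of H1-O7, 0.41. The two carbon-oxygen bonds show a C3-O1 bond order of 1.31 at the transition state and a C6-O7 bond order of 1.28.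

What about the charges on the two carbons? C3 shows a charge of -0.02 e on C3 at the reactant end of the path and a charge of 0.16 e on C3 at the transition state. C6 shows a charge of 0.36 e on C6 at the reactant end of the path and a charge of 0.23 e on C6 at the transition state.

So how far along is each bond? H3-C6 stands at 51% of its change in bond order, and H1-O7 stands at 49% of its change in bond order. H3-C3 stands at 52% of its change in bond order, and O1-H1 stands at 48% of its change in bond order. On average the four forming and breaking bonds stand at 50% of their change in bond order. H3-C6, H1-O7, H3-C3 and O1-H1 are about equally far along at the transition state. The calculation assigns the step a synchronicity of 0.98 at the transition state. The blind forecast that the transition state would be central holds: the transition state is central.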